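Look at the reaction on the board: `O=[C:2]=[CH:9]F.CC(Cl)=[C:1]=[O:5]>>C/C(Cl)=[C:1]1\[C@H:9](F)[C:2](=O)[O:5]1`. You have two ketenes on the left. In `O=[C:2]=[CH:9]F`, C9 carries a fluorine and a hydrogen, and its neighbour C2 carries an oxygen. In `CC(Cl)=[C:1]=[O:5]`, C1 carries O5, and the neighbouring carbon carries a methyl group and a chlorine. Where do the two molecules join? Follow the labels: C9 meets C1, and O5 meets C2. What must change, then? C9-C1 forms and C2-O5 forms, so a ring of four atoms closes: C1, C9, C2 and O5. C9-C2 drops to a single bond, and C1-O5 drops to a single bond. What stays outside the ring? You still find the carbon with the methyl group and the chlorine, now double-bonded to the ring atom C1, and C2 keeps its own oxygen as a carbonyl group. C9 keeps its fluorine and its hydrogen. On the right you can read all of this in `C/C(Cl)=C1/OC(=O)[C@H]1F`.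

The step drawn here, read from left to right, is a [2+2] cycloaddition of two ketenes to a 4-alkylidene beta-lactone (the diketene type).

Where do the structures come from? The saddle point and the minima on both sides were optimised at B3LYP-D3(BJ)/def2-SVP in the gas phase, and every other level in this case is a single point on those structures. That leaves you three questions. How high is the barrier? How far does that number differ from level to level? And how far does the reaction energy differ?

Energies are given in electronic energy at B3LYP-D3(BJ)/def2-SVP in the gas phase, unless something else is named, and a barrier is counted from the separated molecules.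

Take the shifts one at a time, and start with the dispersion term. At B3LYP-D3(BJ)/def2-SVP, in electronic energy, the D3(BJ) dispersion term lowers the barrier, counted from the separated molecules, by 4.8 kcal/mol. Next comes a change of basis set: going from B3LYP-D3(BJ)/def2-SVP to B3LYP-D3(BJ)/6-31G(d)//B3LYP-D3(BJ)/def2-SVP, in electronic energy in the gas phase, lowers the barrier, counted from the separated molecules, by 1.7 kcal/mol. Now a change of both functional and basis set: going from B3LYP-D3(BJ)/def2-SVP to M06-2X/6-311+G(d,p)//B3LYP-D3(BJ)/def2-SVP, in electronic energy in the gas phase, raises the barrier, counted from the separated molecules, by 3.3 kcal/mol. One level remains: going from B3LYP-D3(BJ)/def2-SVP to M06-2X/6-31G(d)//B3LYP-D3(BJ)/def2-SVP, in electronic energy in the gas phase, raises the barrier, counted from the separated molecules, by 1.3 kcal/mol.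

How high, then, is the barrier itself? Keeping the structures of the saddle point and of the minima on both sides as B3LYP-D3(BJ)/def2-SVP gave them, the barrier in electronic energy above the separated molecules in the gas phase is 15.2 kcal/mol at B3LYP-D3(BJ)/def2-SVP, 20.0 kcal/mol at B3LYP/def2-SVP, 13.5 kcal/mol at B3LYP-D3(BJ)/6-31G(d), 18.5 kcal/mol at M06-2X/6-311+G(d,p) and 16.5 kcal/mol at M06-2X/6-31G(d).

Now turn to the two ends of the step, the product against the two ketenes, and take the levels in the same order. You start with a -45.4 kcal/mol reaction energy in electronic energy between the separate, relaxed molecules of the two sides at B3LYP-D3(BJ)/def2-SVP in the gas phase. Beside it you write a -41.8 kcal/mol reaction energy in electronic energy between the separate, relaxed molecules of the two sides at B3LYP/def2-SVP//B3LYP-D3(BJ)/def2-SVP in the gas phase. Next comes a -47.4 kcal/mol reaction energy in electronic energy between the separate, relaxed molecules of the two sides at B3LYP-D3(BJ)/6-31G(d)//B3LYP-D3(BJ)/def2-SVP in the gas phase. Your list goes on with a -45.0 kcal/mol reaction energy in electronic energy between the separate, relaxed molecules of the two sides at M06-2X/6-311+G(d,p)//B3LYP-D3(BJ)/def2-SVP in the gas phase. It closes with a -51.4 kcal/mol reaction energy in electronic energy between the separate, relaxed molecules of the two sides at M06-2X/6-31G(d)//B3LYP-D3(BJ)/def2-SVP in the gas phase.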